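The forecaster could see the drawn structures of the two molecules, the bonds that change, the level of theory and the medium, and what it was asked to estimate. It could see no energy, no length and no charge from the calculation. The reaction as drawn is `CC(C)/[CH:6]=[S+:4]/[O-:7].C/[CH:8]=[CH:3]/OC(F)(F)F>>CC(C)[C@@H:6]1[S:4][O:7][C@@H:8](C)[C@@H:3]1OC(F)(F)F`. The step drawn here, read from left to right, is a 1,3-dipolar cycloaddition of a sulfine (a thiocarbonyl oxide) to an alkene. Partner A is `CC(C)/[CH:6]=[S+:4]/[O-:7]`, which bears S4, C6 and O7, and partner B is `C/[CH:8]=[CH:3]/OC(F)(F)F`, which bears C3 and C8.

In partner A, C6 carries the isopropyl group and a double bond to S4, and S4 carries O7; the drawing puts a positive formal charge on S4 and a negative one on O7. In partner B, C8 carries a methyl group, C3 carries the trifluoromethoxy group through its oxygen, and a double bond joins C3 to C8. Two bonds form, C6-C3 and O7-C8, so the product is a five-membered ring of C6, S4, O7, C8 and C3. C6-S4 and C3-C8 each drop to a single bond.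

From this the forecaster reasoned that C6 should be the electrophilic carbon of partner A and that C8 should be the electron-rich carbon of partner B. It expected C6-C3 to be the tighter of the two new contacts at the transition state, with O7-C8 stretched clearly beyond it. The forecaster thought that partner A would be reactive and that the trifluoromethoxy group would be only a weak donor. It expected a weak electronic match between the partners, and it expected the groups around C6 to add to the barrier above the complex. The forecaster concluded that one new bond would be under way while both would still be long compared with their final lengths, and it pictured a central transition state.

Now the calculation. The path runs in one stage. The optimised transition state has C6-C3 at 2.17 Å at the transition state, and the forecast of 2.20 Å for C6-C3 came out 0.03 Å too long, which counts as a hit. On the oxygen side of the ring it has O7-C8 at 2.15 Å, and the forecast of 2.50 Å for O7-C8 came out 0.35 Å too long. In the finished ring the same two bonds sit at C6-C3 at 1.55 Å at the product end of the path and O7-C8 at 1.42 Å.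

By bond order is meant the Wiberg bond order in the IAO basis, by charge the IAO charge, at B3LYP-D3(BJ)/def2-SVP. The bond order of C6-C3 at the transition state, 0.40, is larger than that of O7-C8, 0.32. The bonds inside the partners stand at a bond order of 1.30 for C6-S4 at the transition state, a bond order of 1.47 for C3-C8 and a bond order of 1.14 for S4-O7. For the two new bonds, C6-C3 stands at 40% of its change in bond order, and O7-C8 stands at 33% of its change in bond order. The two forming bonds have made 37% of their change in bond order on average. The blind forecast that the transition state would be central does not hold: the transition state is early.

The next question is how the orbitals of the two free partners meet. Partner B brings the HOMO of partner B at -7.0 eV at B3LYP-D3(BJ)/def2-SVP, and partner A brings the LUMO of partner A at -1.9 eV at B3LYP-D3(BJ)/def2-SVP. The gap from the HOMO of partner B to the LUMO of partner A at B3LYP-D3(BJ)/def2-SVP, 5.1 eV, is smaller than the gap from the HOMO of partner A to the LUMO of partner B at B3LYP-D3(BJ)/def2-SVP, 6.8 eV. Between the partners, partner B has given up 0.08 e of charge at the transition state, and partner A has taken up 0.08 e of charge at the transition state.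

Energy is the last question, and its terms need fixing here. Energies are given in electronic energy with zero-point energy at ωB97M-V/def2-TZVP//B3LYP-D3(BJ)/def2-SVP in the gas phase, unless something else is named, and a barrier is counted from the complex of the two partners. The step as a whole has a reaction energy in electronic energy with zero-point energy between the minima at the two ends of the path at ωB97M-V/def2-TZVP//B3LYP-D3(BJ)/def2-SVP in the gas phase that comes to -27.9 kcal/mol. Reaching the geometry of the transition state costs each partner something, and the electronic distortion energy of partner A at B3LYP-D3(BJ)/def2-SVP in the gas phase, 14.9 kcal/mol, is larger than that of partner B, 9.7 kcal/mol. Set against these stands an electronic interaction energy of -16.8 kcal/mol between the two distorted partners at the transition state at B3LYP-D3(BJ)/def2-SVP in the gas phase. The 14.9 kcal/mol of electronic energy to distort partner A, the 9.7 kcal/mol of electronic energy to distort partner B and the electronic interaction energy of -16.8 kcal/mol between them add up to the barrier of 7.8 kcal/mol in electronic energy above the separated molecules at B3LYP-D3(BJ)/def2-SVP in the gas phase. Starting from the complex, the climb to the transition state comes to a barrier of 25.0 kcal/mol in electronic energy with zero-point energy above the complex of the two partners at ωB97M-V/def2-TZVP//B3LYP-D3(BJ)/def2-SVP in the gas phase. The blind forecast of 16.0 kcal/mol for the barrier in electronic energy with zero-point energy above the complex of the two partners at ωB97M-V/def2-TZVP//B3LYP-D3(BJ)/def2-SVP in the gas phase came out 9.0 kcal/mol too low.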